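Which bonds have to be made and which have to give way in `[CH2:5]=[N+:9]=[N-:4].C/[CH:3]=[N:7]/c1ccc(F)cc1>>C[C@@H:3]1[CH2:5][N:9]=[N:4][N:7]1c1ccc(F)cc1`, and how high is the barrier of this step?

The step drawn here, read from left to right, is a 1,3-dipolar cycloaddition of a diazo compound to an imine.

Two bonds have to be made: C5-C3 and N4-N7. Each of them joins one molecule to the other, C5-C3 between the two carbons and N4-N7 between two nitrogens. None of the drawn bonds breaks outright. C5-N9 drops to a single bond, and C3-N7 drops to a single bond. N9-N4 is drawn as a double bond on both sides of the arrow.

Now take the molecules one at a time. The diazo compound is diazomethane, a chain of three atoms. C5 is a methylene end with two hydrogens, N9 in the middle carries the formal positive charge, and N4 at the far end carries the formal negative charge. The imine has its double bond between C3 and N7. C3 bears a methyl group and one hydrogen. N7 bears a benzene ring, and that ring carries a fluorine para to the nitrogen.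

At the saddle point the reacting atoms form a ring of five atoms.

The product is a neutral five-membered ring made of C3, C5, N9, N4 and N7. C3 is a stereocentre in it, bearing its methyl group and its hydrogen between C5 and N7. C5 is a ring methylene, and N7 keeps its fluorinated benzene ring beside its new bond to N4.

On geometries from B3LYP-D3(BJ)/def2-SVP throughout: electronic energies in the gas phase, with barriers from the separated molecules. From B3LYP-D3(BJ)/def2-SVP to B3LYP-D3(BJ)/def2-TZVP this step's barrier goes from 13.9 kcal/mol to 16.2 kcal/mol: by +2.3 kcal/mol. The class's own record, 61 steps computed alike: a median move of +3.3 kcal/mol, eight of ten from +2.3 kcal/mol to +4.9 kcal/mol: this step lies at the lower edge of that span. The barrier at B3LYP-D3(BJ)/def2-SVP with the class's median added came within 1.6 kcal/mol of the barrier at B3LYP-D3(BJ)/def2-TZVP in eight of ten or more of these steps: allow for as much on a next step of the class. For this step the sum is 17.2 kcal/mol and the barrier at B3LYP-D3(BJ)/def2-TZVP 16.2 kcal/mol: 1.0 kcal/mol apart, within the allowance; taken as it is, the barrier at B3LYP-D3(BJ)/def2-SVP misses that at B3LYP-D3(BJ)/def2-TZVP by 2.3 kcal/mol; this step is itself among the 61 steps counted.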